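`C/[N:8]=[C:2](\c1ccc(-c2ccc(F)cc2)cc1)[N:3]=[N+:4]=[N-:1]`

Notes to self, for rereading later. Start with what sits on the reacting atoms. C2 is the hub of the left-hand molecule: it carries a double bond to N8, a single bond to N3 and a biphenyl group with fluorine on its outer ring. N8 carries a methyl group, and C2 is its one other neighbour. N3 is the inner end of the azide group, a chain that runs N3, N4, N1 and is drawn with double bonds along its length. The formal charges sit on that chain: plus on N4, minus on the terminal atom N1. The molecule as a whole is neutral. On the left, N8 and N1 have no bond between them, and three atoms, C2, N3 and N4, lie in between along the chain.

Written out, the step is `C/[N:8]=[C:2](\c1ccc(-c2ccc(F)cc2)cc1)[N:3]=[N+:4]=[N-:1]>>C[n:8]1[c:2](-c2ccc(-c3ccc(F)cc3)cc2)[n:3][n:4][n:1]1`.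

The step drawn here, read from left to right, is an azide-tetrazole ring closure.

The right-hand structure holds a five-membered ring of one carbon and four nitrogens. The methyl group stays on N8 and the biphenyl group stays on C2. The formal charges of the azide group are gone on the right. Reading the bonds across the arrow, N8-N1 is the one new bond, and it closes the ring. C2-N3 gains double-bond character, and N8-C2 and N3-N4 each drop to a single bond. Neither ring of the biphenyl group holds a bond that changes.

What is open? How high is the barrier to this ring closure? Where on the path does the transition state lie? In how many stages do the bonds change? And how does the product end lie against the reactant end?

Two conventions to keep in mind for everything below. By bond order is meant the Wiberg bond order in the IAO basis, by charge the IAO charge. The level is B3LYP-D3(BJ)/def2-SVP in the gas phase and the energies are given in electronic energy, unless something else is named; a barrier is counted from the minimum at the reactant end of the path.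

Now walk the path, keeping an eye on the two ends of the new bond, N8 and N1. At 1% of the stretch of the path in which the bonds change the electronic energy at B3LYP-D3(BJ)/def2-SVP in the gas phase is 9.8 kcal/mol above the minimum at the reactant end of the path, with N8-N1 at 2.53 Å (bond order 0.11).

Next, look for the top of the climb. The transition state comes at 32% of the stretch of the path in which the bonds change. Judged by how far the bond changes have come, the transition state is early. The saddle point stands on this path with a barrier in electronic energy above the minimum at the reactant end of the path at B3LYP-D3(BJ)/def2-SVP in the gas phase that comes to 13.0 kcal/mol. Right beside it goes a barrier in electronic energy above the minimum at the reactant end of the path at ωB97M-V/def2-TZVP//B3LYP-D3(BJ)/def2-SVP in the gas phase that comes to 13.8 kcal/mol.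

Then the question of stages. Along the path the bonds change in one stage. For the new bond itself, N8-N1 is half changed at 58% of the stretch of the path in which the bonds change.

Behind the saddle point, look at N8 and N1 once more. At 75% of the stretch of the path in which the bonds change the electronic energy at B3LYP-D3(BJ)/def2-SVP in the gas phase is 1.7 kcal/mol above the minimum at the reactant end of the path, with N8-N1 at 1.69 Å (bond order 0.85). At 75% of that stretch the path is not yet at its end: the energy there lies 19.8 kcal/mol above the minimum at the product end of the path. The step as a whole carries a -18.1 kcal/mol reaction energy in electronic energy between the minima at the two ends of the path at B3LYP-D3(BJ)/def2-SVP in the gas phase.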